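`CC(=O)[N:9]=[S@:6](c1ccccc1)[CH2:8][C:2](C#N)=[CH2:3]`

Notes for later: one saddle point, six levels.

Start at the sulfur. S6 carries a phenyl ring, N9 through a double bond, and the methylene carbon C8. N9 bears an acetyl group. C8 is joined to C2, and C2 holds a cyano group and a double bond to the terminal methylene carbon C3.

The step as drawn: `CC(=O)[N:9]=[S@:6](c1ccccc1)[CH2:8][C:2](C#N)=[CH2:3]>>CC(=O)[N:9]([CH2:3][C:2](C#N)=[CH2:8])[S:6]c1ccccc1`

Now compare the two sides. C3-N9 forms and C8-S6 breaks. C2-C8 rises to a double bond, and C3-C2 and S6-N9 each drop to a single bond. In the product N9 carries the acetyl group, S6 and C3, while S6 carries the phenyl ring and N9. The carbon chain has kept its three atoms and its cyano group on C2, and the methylene carbon C8 is now the terminal one.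

As drawn, from left to right, this step is a [2,3] rearrangement of an allyl sulfilimine to an N-allyl sulfenamide.

The saddle point and the minima on both sides were optimised at B3LYP-D3(BJ)/def2-SVP, and every other level here is a single point on those geometries. What is open? How high is the barrier at that level? What does each of the other levels give for this saddle point? What reaction energy comes with each level? And how far does each barrier stand from the one at the geometry's own level?

The setting, unless another is named: electronic energy, B3LYP-D3(BJ)/def2-SVP, the gas phase; a barrier is measured from the reactant at its lowest located minimum.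

For the optimised saddle point the calculation gives a barrier of 12.8 kcal/mol at B3LYP-D3(BJ)/def2-SVP in the gas phase, in electronic energy, above the reactant at its lowest located minimum. Next comes a barrier of 12.5 kcal/mol at B3LYP/6-31G(d)//B3LYP-D3(BJ)/def2-SVP in the gas phase, in electronic energy, above the reactant at its lowest located minimum. Beside it stands a barrier of 12.1 kcal/mol at B3LYP/def2-SVP//B3LYP-D3(BJ)/def2-SVP in the gas phase, in electronic energy, above the reactant at its lowest located minimum. A further single point brings a barrier of 15.7 kcal/mol at B3LYP-D3(BJ)/def2-TZVP//B3LYP-D3(BJ)/def2-SVP in the gas phase, in electronic energy, above the reactant at its lowest located minimum. Then comes a barrier of 14.6 kcal/mol at PBE0-D3(BJ)/def2-SVP//B3LYP-D3(BJ)/def2-SVP in the gas phase, in electronic energy, above the reactant at its lowest located minimum. The last barrier in these notes is a barrier of 17.9 kcal/mol at M06-2X/6-311+G(d,p)//B3LYP-D3(BJ)/def2-SVP in the gas phase, in electronic energy, above the reactant at its lowest located minimum.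

Now the other end of the path. How does `C=C(C#N)CN(Sc1ccccc1)C(C)=O` stand against `C=C(C#N)C[S@](=NC(C)=O)c1ccccc1`, level by level? The optimised structures themselves have a -29.3 kcal/mol reaction energy at B3LYP-D3(BJ)/def2-SVP in the gas phase, in electronic energy, between the reactant and the product, each at its lowest located minimum. Next comes a -27.3 kcal/mol reaction energy at B3LYP/6-31G(d)//B3LYP-D3(BJ)/def2-SVP in the gas phase, in electronic energy, between the reactant and the product, each at its lowest located minimum. Beside it stands a -30.2 kcal/mol reaction energy at B3LYP/def2-SVP//B3LYP-D3(BJ)/def2-SVP in the gas phase, in electronic energy, between the reactant and the product, each at its lowest located minimum. A further single point brings a -20.9 kcal/mol reaction energy at B3LYP-D3(BJ)/def2-TZVP//B3LYP-D3(BJ)/def2-SVP in the gas phase, in electronic energy, between the reactant and the product, each at its lowest located minimum. Then comes a -29.7 kcal/mol reaction energy at PBE0-D3(BJ)/def2-SVP//B3LYP-D3(BJ)/def2-SVP in the gas phase, in electronic energy, between the reactant and the product, each at its lowest located minimum. The last one is a -27.8 kcal/mol reaction energy at M06-2X/6-311+G(d,p)//B3LYP-D3(BJ)/def2-SVP in the gas phase, in electronic energy, between the reactant and the product, each at its lowest located minimum.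

Back to the barriers for the last question, taking the levels in the same order as before.

To begin, set against B3LYP-D3(BJ)/def2-SVP, B3LYP/6-31G(d)//B3LYP-D3(BJ)/def2-SVP moves the barrier, counted from the reactant at its lowest located minimum, by 0.3 kcal/mol, which counts as about the same, both in electronic energy in the gas phase. For the next level, set against B3LYP-D3(BJ)/def2-SVP, B3LYP/def2-SVP//B3LYP-D3(BJ)/def2-SVP moves the barrier, counted from the reactant at its lowest located minimum, by 0.7 kcal/mol, which counts as about the same, both in electronic energy in the gas phase. Then, set against B3LYP-D3(BJ)/def2-SVP, B3LYP-D3(BJ)/def2-TZVP//B3LYP-D3(BJ)/def2-SVP raises the barrier, counted from the reactant at its lowest located minimum, by 2.9 kcal/mol, both in electronic energy in the gas phase. After that, set against B3LYP-D3(BJ)/def2-SVP, PBE0-D3(BJ)/def2-SVP//B3LYP-D3(BJ)/def2-SVP raises the barrier, counted from the reactant at its lowest located minimum, by 1.8 kcal/mol, both in electronic energy in the gas phase. Finally, set against B3LYP-D3(BJ)/def2-SVP, M06-2X/6-311+G(d,p)//B3LYP-D3(BJ)/def2-SVP raises the barrier, counted from the reactant at its lowest located minimum, by 5.1 kcal/mol, both in electronic energy in the gas phase.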